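`CN(C)C(=O)[C@@H:3](C)[CH2:5][O:8][C:2](C)=[O:1]>>C[C:2]([OH:1])=[O:8].CN(C)C(=O)[C:3](C)=[CH2:5]`

`COC[C@H:3](C)[CH2:5][O:8][C:2](C)=[O:1]>>COC[C:3](C)=[CH2:5].C[C:2](=[O:8])[OH:1]`

One class holds both reactions shown: taken from left to right as drawn, either one is an ester pyrolysis (syn elimination of an acid from a carboxylic or carbonic ester).

Both reactions share the same acetate ester unit on the left-hand side: the carbonyl carbon C2 carries O1 as its double-bonded oxygen and O8 as its single-bonded oxygen, O8 is joined to the methylene carbon C5, and C5 is joined to C3, a stereocentre that bears H3 and a methyl group. Each right-hand side holds two separate molecules: acetic acid, which contains C2, O1, O8 and H3, and an alkene, which contains C3 and C5. On the right-hand side, H3-O1 is a new bond, while H3-C3 and C5-O8 are gone. C3-C5 rises to a double bond, O8-C2 rises to a double bond, and C2-O1 drops to a single bond. The one group that is changed stands on C3. In the dimethylcarbamoyl member it is joined to C3 through its carbonyl carbon, and in the methoxymethyl member through its methylene carbon. On the left-hand side, the group therefore sits directly on an atom whose bonds change. On the right-hand side, it sits on C3 again, now a carbon of the alkene double bond.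

The four reaction energies are computed at B3LYP-D3(BJ)/def2-SVP for the gas phase; reactants and products keep the structures optimised at B3LYP-D3(BJ)/def2-SVP, where their harmonic frequencies are computed as well; which member has the lower, that is the more negative, reaction energy is said only for differences above 1.0 kcal/mol; right-hand side less left-hand side, taken between the separate, relaxed molecules of the two sides: that is either member's reaction energy; in the free energies the temperature is 298.15 K and each molecule is an ideal gas at 1 atm; both reactions split one molecule into two; the entropy gained with the new free motion enters only the free energy, with a minus sign.

The dimethylcarbamoyl member has a reaction energy of 21.2 kcal/mol in electronic energy, the methoxymethyl member one of 19.9 kcal/mol, so that the methoxymethyl member lies 1.3 kcal/mol lower.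

In free energy the reaction energy of the dimethylcarbamoyl member is 4.3 kcal/mol and that of the methoxymethyl member 3.5 kcal/mol: too close to call, the difference being 0.8 kcal/mol.

On paper, the methoxymethyl member's reaction forwards and the dimethylcarbamoyl member's backwards add up to an exchange, whose energy is the methoxymethyl member's reaction energy less the dimethylcarbamoyl member's.

From electronic energy to free energy, -16.9 kcal/mol is the shift of the dimethylcarbamoyl member's reaction energy and -16.4 kcal/mol that of the methoxymethyl member's; the difference was -1.3 kcal/mol and becomes -0.8 kcal/mol: a change of 0.5 kcal/mol.

Within the class (156 counted pairs from 168 reactions), one reaction energy shifts by 14.8 kcal/mol and a pair's difference by 0.5 kcal/mol (median sizes); in eight pairs out of ten the difference changes by 1.0 kcal/mol at most; a lower member is named in electronic energy in 87 pairs; in free energy that member stays lower in 72, gives way in none, and the call is too close in 15; that count includes this pair.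

If a further pair from the class is to be judged, the difference in free energy can be put equal to the one in electronic energy, a rule that is off by 1.0 kcal/mol or less eight times out of ten; of the 87 ranked pairs the ranking survives in 72; single reaction energies are shifted at least twice as much, 14.8 kcal/mol against 0.5 kcal/mol in the median; the counts compare one setting with the other and give no verdict on the harmonic treatment.

This pair: a change of 0.5 kcal/mol in the difference, within the 1.0 kcal/mol that covers eight pairs in ten; the methoxymethyl member lies lower in electronic energy, while in free energy no lower member can be named.

How often such an estimate holds was counted on some computed cases of the class; for further cases it may hold less often.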